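`CC(C)[C:7]#[C:3][CH2:2][O:9][S:8]C`

A: An isopropyl group sits on C7, one end of the alkyne, and C3 is the other end. C3 carries the methylene carbon C2, C2 is bonded to O9, and O9 is bonded to S8, which bears a methyl group.

B: And the step as drawn?

A: It runs `CC(C)[C:7]#[C:3][CH2:2][O:9][S:8]C>>CC(C)[C:7]([S@@:8](C)=[O:9])=[C:3]=[CH2:2]`. As drawn, from left to right, this step is a [2,3]-sigmatropic rearrangement of a propargylic sulfenate to an allenyl sulfoxide. C7-S8 forms and C2-O9 breaks, and the reacting atoms form a ring of five atoms at the transition state. C3 becomes the middle carbon of an allene.

B: What would one expect from the structures alone?

A: The forecaster reasoned that a sulfur lone pair would attack C7 through that cyclic array. It thought the orbitals would align well and that the weak breaking bond would let the system slide toward the product. The forecaster expected an early transition state and an easy step.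

B: And the overall energy?

A: The forecaster argued that a weak sulfur-oxygen single bond and a carbon-oxygen bond would be traded for a very strong sulfoxide bond and a new carbon-sulfur bond. It expected that exchange to run strongly downhill. It thought the allene would cost some energy back.

B: Which energies do we quote?

A: Unless something else is named, an energy here is an electronic energy at ωB97M-V/def2-TZVP on geometries from B3LYP-D3(BJ)/def2-SVP in the gas phase and a barrier is counted from the reactant at its lowest located minimum.

B: How high is the saddle point?

A: The calculation gives the step a barrier of 22.7 kcal/mol above the reactant at its lowest located minimum, in electronic energy at ωB97M-V/def2-TZVP//B3LYP-D3(BJ)/def2-SVP in the gas phase. The blind forecast of 12.0 kcal/mol for the barrier in electronic energy above the reactant at its lowest located minimum at ωB97M-V/def2-TZVP//B3LYP-D3(BJ)/def2-SVP in the gas phase was 10.7 kcal/mol too low.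

B: Zero-point energy next?

A: That brings a barrier of 21.1 kcal/mol above the reactant at its lowest located minimum, in electronic energy with zero-point energy at ωB97M-V/def2-TZVP//B3LYP-D3(BJ)/def2-SVP in the gas phase.

B: Enthalpy?

A: Here the step has a barrier of 20.6 kcal/mol above the reactant at its lowest located minimum, in enthalpy at ωB97M-V/def2-TZVP//B3LYP-D3(BJ)/def2-SVP in the gas phase.

B: And free energy, with harmonic modes?

A: The saddle point then shows a barrier of 23.3 kcal/mol above the reactant at its lowest located minimum, in free energy (harmonic, 1 atm) at ωB97M-V/def2-TZVP//B3LYP-D3(BJ)/def2-SVP in the gas phase.

B: And the low modes?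

A: That treatment yields a barrier of 22.2 kcal/mol above the reactant at its lowest located minimum, in free energy (low modes after Grimme, 1 atm) at ωB97M-V/def2-TZVP//B3LYP-D3(BJ)/def2-SVP in the gas phase.

B: What is the standard state?

A: The standard state names the reference concentration of each dissolved species, a fixed amount per litre, to which a free energy refers. With harmonic modes the step then has a barrier of 23.3 kcal/mol above the reactant at its lowest located minimum, in free energy (harmonic, 1 M) at ωB97M-V/def2-TZVP//B3LYP-D3(BJ)/def2-SVP in the gas phase. With the low-mode treatment it has a barrier of 22.2 kcal/mol above the reactant at its lowest located minimum, in free energy (low modes after Grimme, 1 M) at ωB97M-V/def2-TZVP//B3LYP-D3(BJ)/def2-SVP in the gas phase.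

B: Where does the step lead?

A: It has a reaction energy that comes to 7.2 kcal/mol between the minima at the two ends of the path, in electronic energy at B3LYP-D3(BJ)/def2-SVP in the gas phase. The step also has a reaction energy that comes to -1.7 kcal/mol between the minima at the two ends of the path, in electronic energy at ωB97M-V/def2-TZVP//B3LYP-D3(BJ)/def2-SVP in the gas phase. The calculation adds a reaction energy that comes to -3.1 kcal/mol between the reactant and the product, each at its lowest located minimum, in electronic energy at ωB97M-V/def2-TZVP//B3LYP-D3(BJ)/def2-SVP in the gas phase. The blind forecast of -22.0 kcal/mol for the reaction energy in electronic energy between the reactant and the product, each at its lowest located minimum at ωB97M-V/def2-TZVP//B3LYP-D3(BJ)/def2-SVP in the gas phase was 18.9 kcal/mol too low.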